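`COC[C@@H:6](C)[CH2:8][O:9][CH:7]=[O:3]>>COC[C:6](C)=[CH2:8].[O:9]=[CH:7][OH:3]`

`C[C@H:6](C(F)(F)F)[CH2:8][O:9][CH:7]=[O:3]>>C[C:6](C(F)(F)F)=[CH2:8].[O:9]=[CH:7][OH:3]`

As drawn, from left to right, either reaction is an ester pyrolysis (syn elimination of an acid from a carboxylic or carbonic ester).

The methoxymethyl member and the trifluoromethyl member share one reacting core. Each reactant is a formate ester: the formyl carbon C7 is double-bonded to O3 and single-bonded to the ester oxygen O9. O9 is joined to the methylene carbon C8, and C8 to C6, which bears H6 and a methyl group. In each reaction the H6-O3 bond forms, while the H6-C6 bond and the C8-O9 bond break. C6-C8 rises to a double bond, O9-C7 gains double-bond character, and C7-O3 drops to a single bond. The reacting atoms form a ring of six atoms at the transition state.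

The one group that is changed stands directly on C6, an atom that loses its bond to H6 and becomes one end of the new double bond. It is a methoxymethyl group in the methoxymethyl member and a trifluoromethyl group in the trifluoromethyl member. Each reaction gives formic acid, with the former H6 now on O3, and an alkene whose C8 is a methylene end and whose C6 carries the methyl group and the changed group.

The zero of both barriers is the reactant at its lowest located minimum; every barrier below is computed at B3LYP-D3(BJ)/def2-SVP in the gas phase; both kinds of energy rest on the geometries computed at B3LYP-D3(BJ)/def2-SVP, and the harmonic frequencies are computed there too; at 1.0 kcal/mol or less a gap counts as too close to call; zero-point-corrected means that the zero-point energy of the harmonic vibrations is added to the electronic energy.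

In electronic energy one finds a barrier of 50.4 kcal/mol for the methoxymethyl member and of 48.5 kcal/mol for the trifluoromethyl member, a gap of 1.9 kcal/mol with the trifluoromethyl member as the lower.

In the zero-point-corrected energy the calculation gives 45.2 kcal/mol for the methoxymethyl member and 43.4 kcal/mol for the trifluoromethyl member; between the two lies a gap of 1.8 kcal/mol, the trifluoromethyl member being the lower.

The change from electronic energy to the zero-point-corrected energy moves the methoxymethyl member's barrier by -5.2 kcal/mol and the trifluoromethyl member's by -5.1 kcal/mol; taken as the trifluoromethyl member's barrier less the methoxymethyl member's, the gap is -1.9 kcal/mol in electronic energy and -1.8 kcal/mol in the zero-point-corrected energy, a move of 0.1 kcal/mol.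

With 157 pairs of 169 reactions of this class counted, the same change of the kind of energy moves a barrier by 4.6 kcal/mol in the median and a pair's gap by 0.2 kcal/mol, sizes without sign; eight of ten gaps move by 0.4 kcal/mol or less; counted over the 105 pairs whose gap is called in electronic energy: the same order in the zero-point-corrected energy in 102, the other order in none, too close to call in 3; this pair is among those counted.

Where a further pair of the class comes in, carry the gap over from electronic energy to the zero-point-corrected energy unchanged and allow 0.4 kcal/mol, which covers eight cases of ten; a barrier by itself moves by 4.6 kcal/mol in the median, at least twice as far as a gap (0.2 kcal/mol); how true the harmonic treatment is lies outside these numbers.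

With 0.1 kcal/mol, the move of this pair's gap lies within the allowance of 0.4 kcal/mol; the trifluoromethyl member has the lower barrier in electronic energy and in the zero-point-corrected energy alike: the order holds.

How often such an estimate holds was counted on some computed cases of the class; for further cases it may hold less often.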